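`O=[C:9]1[CH2:3][C@H:6](c2ccc(Br)cc2)[O:7]1>>O=[C:9]=[O:7].Brc1ccc([CH:6]=[CH2:3])cc1`

`CN(C)C(=O)[C@H:6]1[CH2:3][C:9](=O)[O:7]1>>CN(C)C(=O)[CH:6]=[CH2:3].O=[C:9]=[O:7]`

One class holds both reactions shown: taken from left to right as drawn, either one is a loss of carbon dioxide from a beta-lactone ([2+2] cycloreversion to an alkene).

The 4-bromophenyl member and the dimethylcarbamoyl member share one core: the left-hand side of each is a single molecule, a four-membered ring of C3, C6, O7 and C9, in which C9 carries a carbonyl oxygen and C3 is a methylene carbon. The right-hand side of each holds two molecules, carbon dioxide and an alkene. Carbon dioxide takes C9 and O7 from the ring; the alkene takes C3 and C6. Two ring bonds are gone on the right-hand side, C3-C9 and C6-O7. The other two ring bonds change as well: C3-C6 rises to a double bond in the alkene, and O7-C9 rises to a double bond in carbon dioxide. The one group that is changed from member to member stands on C6. In the 4-bromophenyl member it is the 4-bromophenyl group, joined to C6 through a ring carbon; in the dimethylcarbamoyl member it is the dimethylcarbamoyl group, joined to C6 through its carbonyl carbon. C6 is an atom whose bonds change, and the group stands directly on it on both sides: on the ring at the left, on the alkene at the right.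

The reaction energies compared are electronic ones, from the single level B3LYP-D3(BJ)/def2-SVP; lower means further towards the negative; at 1.0 kcal/mol or less apart, two reaction energies are too close to call; for both members the reaction energy is taken between the separate, relaxed molecules of the two sides, right-hand side less left-hand side; the same structures, those optimised in the gas phase, are used in both media.

The reaction energies in the gas phase are -11.7 kcal/mol (the 4-bromophenyl member) and -9.4 kcal/mol (the dimethylcarbamoyl member); the 4-bromophenyl member's reaction energy is the lower of the two, by 2.3 kcal/mol.

The 4-bromophenyl member has a reaction energy of -8.9 kcal/mol in a conductor-like polarizable continuum model of acetonitrile, the dimethylcarbamoyl member one of -8.4 kcal/mol; the two differ by 0.5 kcal/mol: too close to call.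

Run the dimethylcarbamoyl member's reaction forwards and the 4-bromophenyl member's backwards, on paper: the energy of that exchange is the dimethylcarbamoyl member's reaction energy less the 4-bromophenyl member's.

On going from the gas phase to the conductor-like model of acetonitrile the reaction energy of the 4-bromophenyl member shifts by +2.8 kcal/mol, the one of the dimethylcarbamoyl member by +1.0 kcal/mol; with its sign, the difference is +2.3 kcal/mol before and +0.5 kcal/mol after the change, 1.8 kcal/mol apart.

For 196 pairs from 106 reactions of the class, this change of medium shifts a reaction energy by 2.7 kcal/mol and the difference within a pair by 0.6 kcal/mol, median sizes; in eight pairs out of ten the difference changes by at most 1.0 kcal/mol; for the 140 pairs that can be ranked in the gas phase, the ranking in the conductor-like model of acetonitrile is the same in 120, reversed in none and too close to call in 20; this pair is part of that count.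

Given a further pair from this class, take the difference in the conductor-like model of acetonitrile to be its value in the gas phase: within 1.0 kcal/mol of that value eight times out of ten; the lower member stays the lower in 120 of 140 pairs that can be ranked; for a single reaction energy the median shift is 2.7 kcal/mol, two times the difference's 0.6 kcal/mol or more; what is measured is the change of medium, not the error of the continuum model.

The rule, applied to this pair, misses by 1.8 kcal/mol, outside the 1.0 kcal/mol allowed; and a ranking is possible in the gas phase (the 4-bromophenyl member lower) but not in the conductor-like model of acetonitrile.

How often such an estimate holds was counted on some computed cases of the class; for further cases it may hold less often.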